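Start with the drawing: `CC(=O)N[c:7]1o[cH:8][cH:3][cH:2]1.c1cc(C[CH:5]=[O:4])co1>>CC(=O)N[C@:7]12O[C@H:8]([CH:3]=[CH:2]1)[C@@H:5](Cc1ccoc1)[O:4]2`. The furan `CC(=O)N[c:7]1[cH:2][cH:3][cH:8]o1` carries an acetamido group on C7, a ring carbon bonded to the ring oxygen, and C8, on the other side of that oxygen, carries hydrogen. The aldehyde `[O:4]=[CH:5]Cc1ccoc1` brings its carbonyl, C5 and O4. Two bonds form, C8-C5 and C7-O4, and C5-O4 drops to a single bond. The second furan, `CC[c:7]1[cH:2][cH:3][cH:8]o1`, is the same ring with an ethyl group on C7 in place of the acetamido group, and the aldehyde stays as it is. The change therefore sits on an atom that gains a bond. The acetamido group is joined to C7 through nitrogen, the ethyl group through carbon.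

The forecaster reasoned that positive charge would gather on C7 at the transition state. It reasoned that the barrier would depend mainly on how well the group on C7 could carry that charge. The forecaster thought that the nitrogen lone pair of the acetamido group would spread this charge, and that the ethyl group would give weaker help. The forecaster expected the acetamido member to have the lower barrier, and it guessed how wide the gap would be.

The level is ωB97M-V/def2-TZVP//B3LYP-D3(BJ)/def2-SVP in the gas phase, the energies are given in electronic energy and a barrier is counted from the separated molecules, unless something else is named. On the direction of the effect, the blind forecast that the acetamido member would have the lower barrier holds: the barrier in electronic energy above the separated molecules at ωB97M-V/def2-TZVP//B3LYP-D3(BJ)/def2-SVP in the gas phase for the acetamido member, 17.4 kcal/mol, is lower than that for the ethyl member, 20.9 kcal/mol. The size of the gap: the blind forecast of 5.0 kcal/mol for the gap by which the acetamido member would lie below the other, both barriers taken in electronic energy above the separated molecules at ωB97M-V/def2-TZVP//B3LYP-D3(BJ)/def2-SVP in the gas phase, came out 1.5 kcal/mol too large, which counts as a hit. In the calculation, the barrier in electronic energy above the separated molecules at ωB97M-V/def2-TZVP//B3LYP-D3(BJ)/def2-SVP in the gas phase of the acetamido member lies 3.5 kcal/mol below that of the ethyl member.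

Now for the two transition states. By bond order is meant the Wiberg bond order in the IAO basis, by charge the IAO charge, at B3LYP-D3(BJ)/def2-SVP. The group sits on C7. The next bond to ask about is C7-O4, the one that closes at the substituted carbon. C7-O4 at the transition state of the ethyl member, 2.04 Å, is shorter than that bond at the transition state of the acetamido member, 2.13 Å. Turning to the other new bond, C8-C5 at the transition state of the acetamido member, 1.76 Å, is shorter than that bond at the transition state of the ethyl member, 1.86 Å. Taking each member by itself, C8-C5 is further along than C7-O4 at the transition state of the ethyl member, and C8-C5 is further along than C7-O4 at the transition state of the acetamido member. On the position along the path, the transition state is central in both members.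

Charges come next, at the two atoms of the bond that carries the group. The charge on C7 at the transition state of the acetamido member, 0.40 e, is more positive than that at the transition state of the ethyl member, 0.32 e. At the oxygen end, the charge on O4 at the transition state of the ethyl member, -0.51 e, is more positive than that at the transition state of the acetamido member, -0.57 e. Across the other new bond, the two members are about the same in the charge on C8 and the charge on C5, all at the transition state.

The step closes with a reaction energy for the ethyl member of -2.5 kcal/mol in electronic energy between the separate, relaxed molecules of the two sides at ωB97M-V/def2-TZVP//B3LYP-D3(BJ)/def2-SVP in the gas phase. Beside it stands a reaction energy for the acetamido member of -3.5 kcal/mol in electronic energy between the separate, relaxed molecules of the two sides at ωB97M-V/def2-TZVP//B3LYP-D3(BJ)/def2-SVP in the gas phase. For comparison with the barriers above, the barrier in electronic energy above the separated molecules at B3LYP-D3(BJ)/def2-SVP in the gas phase for the acetamido member, 15.3 kcal/mol, is lower than that for the ethyl member, 19.3 kcal/mol.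

Does the distance at the transition state go along with the barrier here?

In this pair the lower barrier in electronic energy above the separated molecules at ωB97M-V/def2-TZVP//B3LYP-D3(BJ)/def2-SVP in the gas phase goes with the shorter C8-C5 distance at the transition state.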